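Question: for the step `O=[N+]([O-])c1cccc([C:8]2=[C:9](C(F)(F)F)[CH2:4][S:6](=O)(=O)[CH2:3]2)c1>>O=[N+]([O-])c1cccc([C:8]([C:9](C(F)(F)F)=[CH2:4])=[CH2:3])c1.O=[S:6]=O`, how high is the barrier, how long are C4-S6 and C3-S6 at the transition state, and what is the look of that transition state?

At first sight of the structures the forecaster thought that sulfur would leave the ring with both of its carbon bonds going in a single transition state. The ring of the reactant has five members. S6 carries two oxygen atoms and is bonded to the methylene carbons C3 and C4. C3 is bonded to C8, C4 is bonded to C9, and C8 and C9 share the ring double bond. C8 bears the nitrophenyl group and C9 bears the trifluoromethyl group. In the drawn product C8-C3 and C4-C9 are double bonds and C9-C8 is a single bond.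

The forecaster reasoned that the barrier would be the price of stretching two bonds to sulfur, to be repaid by the conjugation of the diene and the opening of the ring. The forecaster argued that groups on the alkene carbons would act on the methylene ends only indirectly. The product diene should twist at its inner carbons, and that twist should reduce the payoff. The forecaster pictured C3 and C4 taking on some polarized character as their bonds to sulfur loosened. The forecaster supposed that the aryl group on C8 should spread that character out from C3 and should thereby favour an earlier and longer stretch of C3-S6, but the premise is mistaken: a charge on C3 spreads to C9, not into a group on C8, the middle carbon of that allyl unit. On that premise C4 should gain less help beside the carbon bearing the trifluoromethyl group, and it should trail slightly. The forecaster concluded that C3-S6 would be the longer of the two bonds at the transition state. Both should stand well beyond a normal carbon-sulfur single bond and still short of being severed. The forecaster judged that two stretched bonds and a partly reorganized pi system would make the transition state central.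

The step drawn here, read from left to right, is a cheletropic loss of sulfur dioxide from a 3-sulfolene to a diene.

In the calculation the path has a single stage. The optimised ring has C4-S6 measuring 1.84 Å at the reactant end of the path and C3-S6 measuring 1.83 Å. Next comes C4-S6 measuring 2.42 Å at the transition state. The forecast of 2.28 Å for C4-S6 was 0.14 Å too short, which counts as a hit. The optimised saddle point also has C3-S6 measuring 2.20 Å. The forecast of 2.38 Å for C3-S6 was 0.18 Å too long. C3-S6 at the transition state, 2.20 Å, is shorter than C4-S6, 2.42 Å. The forecast that C3-S6 would be the longer of the two bonds does not hold.

Charges and bond orders carry the account further. For these, the bond orders are of Wiberg's kind, in the IAO basis and the charges are IAO charges, at B3LYP-D3(BJ)/def2-SVP. On sulfur the calculation has a charge of 1.93 e on S6 at the reactant end of the path and a charge of 1.53 e on S6 at the transition state. One methylene end shows a charge of -0.45 e on C4 at the reactant end of the path and a charge of -0.30 e on C4 at the transition state. The other shows a charge of -0.44 e on C3 at the reactant end of the path and a charge of -0.34 e on C3 at the transition state.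

The two bonds to sulfur come with a C4-S6 bond order of 0.29 and a C3-S6 bond order of 0.41. The bond order of C4-S6 at the transition state, 0.29, is smaller than that of C3-S6, 0.41. Among the carbon-carbon bonds the optimised structure has a C4-C9 bond order of 1.42 at the transition state, a C8-C3 bond order of 1.33 and a C9-C8 bond order of 1.40. C4-S6 stands at 60% of its change in bond order, and C3-S6 stands at 47% of its change in bond order. The two breaking bonds have made 54% of their change in bond order on average. As to the position of the saddle point on the path, the blind forecast that the transition state would be central holds: the saddle point is central.

The energies remain. Energies are given in electronic energy at ωB97M-V/def2-TZVP//B3LYP-D3(BJ)/def2-SVP in the gas phase, unless something else is named, and a barrier is counted from the minimum at the reactant end of the path. For the whole step the calculation finds a reaction energy of 10.9 kcal/mol in electronic energy between the minima at the two ends of the path at ωB97M-V/def2-TZVP//B3LYP-D3(BJ)/def2-SVP in the gas phase. For the climb to the saddle point the computed result is a barrier in electronic energy above the minimum at the reactant end of the path at ωB97M-V/def2-TZVP//B3LYP-D3(BJ)/def2-SVP in the gas phase that comes to 33.3 kcal/mol. The blind forecast of 37.0 kcal/mol for the barrier in electronic energy above the minimum at the reactant end of the path at ωB97M-V/def2-TZVP//B3LYP-D3(BJ)/def2-SVP in the gas phase was 3.7 kcal/mol too high.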